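`FC(F)(F)c1ccc(/[CH:8]=[S+:4]/[O-:7])cc1.FC(F)(F)[C:9]#[CH:3]`

I start with the drawings. Each reaction joins a three-atom chain to an alkyne. The chain runs O7, S4, C8: O7 is bonded to S4, and S4 is double-bonded to C8. The alkyne, `[CH:3]#[C:9]C(F)(F)F`, is the same in both reactions. Its C9 carries a trifluoromethyl group and its C3 carries a hydrogen.

Now the partners. One is `[O-:7]/[S+:4]=[CH:8]/c1ccc(C(F)(F)F)cc1`, with a phenyl ring on C8 and a trifluoromethyl group at the para position of that ring. The other is `N#CC/[CH:8]=[S+:4]/[O-:7]`, with a methylene on C8 and a cyano group on that methylene. I see one change, the group on C8. C8 is a reacting atom. The change sits directly on an atom that gets a new bond.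

What must happen? Two bonds form, C8-C3 and O7-C9. C8-S4 drops to a single bond, and C3-C9 drops from a triple to a double bond. The product is a ring of five atoms: C8, S4, O7, C9 and C3.

I set down what a forecaster made of these structures. The forecaster reasoned that the phenyl ring was conjugated with the carbon-sulfur double bond. It reasoned that this conjugation would be largely lost at the transition state and that the loss would raise the barrier. The forecaster thought the methylene of the other member would insulate the cyano group, and it reasoned that this member would have no conjugation to give up. The forecaster concluded that the cyanomethyl member would have the lower barrier. It also guessed the size of the gap.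

Unless something else is named, an energy here is an electronic energy at ωB97M-V/def2-TZVP on geometries from B3LYP-D3(BJ)/def2-SVP in the gas phase, and a barrier is counted from the separated molecules. On the direction, the blind forecast that the cyanomethyl member would have the lower barrier does not hold: the barrier in electronic energy above the separated molecules at ωB97M-V/def2-TZVP//B3LYP-D3(BJ)/def2-SVP in the gas phase for the 4-(trifluoromethyl)phenyl member, 17.4 kcal/mol, is lower than that for the cyanomethyl member, 18.6 kcal/mol. The blind forecast of 2.5 kcal/mol for the gap by which the cyanomethyl member would lie below the other, both barriers taken in electronic energy above the separated molecules at ωB97M-V/def2-TZVP//B3LYP-D3(BJ)/def2-SVP in the gas phase, came out 3.7 kcal/mol too large. Going from the cyanomethyl group to the other group on C8, the barrier in electronic energy above the separated molecules at ωB97M-V/def2-TZVP//B3LYP-D3(BJ)/def2-SVP in the gas phase of the 4-(trifluoromethyl)phenyl member lies 1.2 kcal/mol below that of the cyanomethyl member.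

Now I look inside the two transition states. For how far each bond has come, the bond orders are of Wiberg's kind, in the IAO basis, at B3LYP-D3(BJ)/def2-SVP. The group sits on C8. The bond to ask about now is C8-C3, and I take O7-C9 with it. The saddle point of the 4-(trifluoromethyl)phenyl member shows C8-C3 at 2.24 Å and O7-C9 at 2.10 Å at the transition state of the 4-(trifluoromethyl)phenyl member. The cyanomethyl member has C8-C3 at 2.24 Å and O7-C9 at 2.14 Å at the transition state of the cyanomethyl member.

I compare O7-C9 directly. O7-C9 at the transition state of the 4-(trifluoromethyl)phenyl member, 2.10 Å, is shorter than that bond at the transition state of the cyanomethyl member, 2.14 Å. Then I put the remaining measures of the two saddle points side by side. The two members are about the same in the C8-C3 distance, the mean share of their change in bond order that the two forming bonds have made and the synchronicity, all at the transition state. Where on the path do they sit? The transition state is early in both members.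

Where does the step end? I commit to the closed ring as the end point of both. The reaction energy in electronic energy between the separate, relaxed molecules of the two sides at ωB97M-V/def2-TZVP//B3LYP-D3(BJ)/def2-SVP in the gas phase for the cyanomethyl member, -59.4 kcal/mol, is lower than that for the 4-(trifluoromethyl)phenyl member, -56.5 kcal/mol.

Last, I set the two barriers side by side once more. The barrier in electronic energy above the separated molecules at B3LYP-D3(BJ)/def2-SVP in the gas phase for the cyanomethyl member, 8.7 kcal/mol, and that for the 4-(trifluoromethyl)phenyl member, 8.6 kcal/mol, are about the same.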